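The groups on and next to the reacting atoms can be read off the reaction as drawn, `C1CC1[N+:8](=[CH2:7])[O-:3].C/[CH:2]=[CH:1]/C(F)(F)F>>C[C@H:2]1[O:3][N:8](C2CC2)[CH2:7][C@@H:1]1C(F)(F)F`. On the left, N8 carries a cyclopropyl group and the formal positive charge, O3 carries the formal negative charge, and C7 is a plain methylene end. In the alkene, C2 bears a methyl group and C1 bears the trifluoromethyl group. As drawn, from left to right, this step is a 1,3-dipolar cycloaddition of a nitrone to an alkene. Two bonds form, C7-C1 and O3-C2, so a ring closes through C7, N8, O3, C2 and C1. C7-N8 drops to a single bond, and C1-C2 drops to a single bond.

The saddle point and the minima on both sides were optimised at B3LYP-D3(BJ)/def2-SVP. At the saddle point the reacting atoms form a ring of five atoms, and the shape is endo, with the methyl group as the reference. Every other level here is a single point on those structures. How high is the barrier at the level of the optimisation? What does each other level give for this saddle point? How far does each one stand from the optimisation's own level?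

Energies are given in electronic energy at B3LYP-D3(BJ)/def2-SVP in the gas phase and a barrier is counted from the separated molecules, unless something else is named. For this saddle point, the optimisation's own level gives an 8.3 kcal/mol barrier at B3LYP-D3(BJ)/def2-SVP in the gas phase, in electronic energy, above the separated molecules. The first single point brings a 17.2 kcal/mol barrier at B3LYP/def2-SVP//B3LYP-D3(BJ)/def2-SVP in the gas phase, in electronic energy, above the separated molecules. With the dispersion term kept and the basis set changed, the step has a 13.5 kcal/mol barrier at B3LYP-D3(BJ)/def2-TZVP//B3LYP-D3(BJ)/def2-SVP in the gas phase, in electronic energy, above the separated molecules. Another functional on that basis set brings a 14.1 kcal/mol barrier at M06-2X/def2-TZVP//B3LYP-D3(BJ)/def2-SVP in the gas phase, in electronic energy, above the separated molecules.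

Now the reaction energies, taken in the same order. The optimisation's own level gives a reaction energy of -32.9 kcal/mol at B3LYP-D3(BJ)/def2-SVP in the gas phase, in electronic energy, between the separate, relaxed molecules of the two sides. The first single point brings a reaction energy of -25.8 kcal/mol at B3LYP/def2-SVP//B3LYP-D3(BJ)/def2-SVP in the gas phase, in electronic energy, between the separate, relaxed molecules of the two sides. Next comes a reaction energy of -25.5 kcal/mol at B3LYP-D3(BJ)/def2-TZVP//B3LYP-D3(BJ)/def2-SVP in the gas phase, in electronic energy, between the separate, relaxed molecules of the two sides. The last entry is a reaction energy of -34.7 kcal/mol at M06-2X/def2-TZVP//B3LYP-D3(BJ)/def2-SVP in the gas phase, in electronic energy, between the separate, relaxed molecules of the two sides.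

Back at the barrier, the shifts remain to be stated, beginning with the dispersion term itself: at B3LYP-D3(BJ)/def2-SVP, in electronic energy, the D3(BJ) dispersion term lowers the barrier, counted from the separated molecules, by 8.9 kcal/mol. For the single point with the changed basis set, with B3LYP-D3(BJ)/def2-SVP as the reference, B3LYP-D3(BJ)/def2-TZVP//B3LYP-D3(BJ)/def2-SVP gives a barrier, counted from the separated molecules, that is 5.2 kcal/mol higher, in electronic energy in the gas phase. For the last single point, with B3LYP-D3(BJ)/def2-SVP as the reference, M06-2X/def2-TZVP//B3LYP-D3(BJ)/def2-SVP gives a barrier, counted from the separated molecules, that is 5.8 kcal/mol higher, in electronic energy in the gas phase.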